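Look at the drawn reaction with me: `CC[C:6](CC)=[O+:9][O-:2].COCC[OH:4]>>CC[C:6](CC)([O:9][OH:2])[O:4]CCOC`. What sits on the reacting atoms? C6 carries two ethyl groups and a double bond to O9. O9 bears a formal positive charge, and O2, at the end of the chain, bears a formal negative charge. O4 carries H4 and a methoxyethyl chain. Partner A is `CC[C:6](CC)=[O+:9][O-:2]`, which bears O2, C6 and O9, and partner B is `COCC[OH:4]`, which bears O4 and H4. As drawn, from left to right, this step is an addition of the O-H bond of a single water or alcohol molecule across a carbonyl oxide, computed in the gas phase.

Which bonds have to change? C6-O4 forms, O2-H4 forms and O4-H4 breaks, while C6-O9 drops to a single bond. Two questions are open: does H4 move while C6-O4 is forming, and where between the two ends does the saddle point lie?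

How long are these bonds at the saddle point? The optimised structure has lengths of 2.05 Å for C6-O4 and 1.38 Å for O2-H4 and 1.11 Å for O4-H4 at the transition state. To follow how far each bond has come, take this convention: bond orders are Wiberg bond orders in the IAO basis and charges are IAO charges, at B3LYP-D3(BJ)/def2-SVP. So how far has each one travelled? C6-O4 has made 32% of its change in bond order at the transition state, and O4-H4 has made 27% of its change in bond order. And H4 between its two oxygens? Along the path O2-H4 and O4-H4 change together, and at the transition state, O2-H4 and O4-H4 are about equally far along. What happens to the charge on O4 as it meets C6? The path starts with O4 with a charge of -0.57 e at the reactant end of the path and reaches O4 with a charge of -0.50 e at the transition state. Where does all this place the transition state? The three forming and breaking bonds have made 29% of their change in bond order on average, and the saddle point is early. As for the second open point, the path has a single stage.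

Now the energies. Unless something else is named, an energy here is an electronic energy at ωB97M-V/def2-TZVP on geometries from B3LYP-D3(BJ)/def2-SVP in the gas phase and a barrier is counted from the complex of the two partners. How high is the climb? The calculation gives a barrier that comes to 6.8 kcal/mol in electronic energy above the complex of the two partners at ωB97M-V/def2-TZVP//B3LYP-D3(BJ)/def2-SVP in the gas phase. What does it cost to bend each partner into shape? The electronic distortion energy of partner A at B3LYP-D3(BJ)/def2-SVP in the gas phase, 18.5 kcal/mol, is larger than that of partner B, 12.4 kcal/mol. Against that stands an electronic interaction energy of -36.7 kcal/mol between the two distorted partners at the transition state at B3LYP-D3(BJ)/def2-SVP in the gas phase. And where does the step end? Here the calculation has a reaction energy of -32.1 kcal/mol in electronic energy between the minima at the two ends of the path at ωB97M-V/def2-TZVP//B3LYP-D3(BJ)/def2-SVP in the gas phase.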